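A: The forecaster thought at once of a hydroxyl group walking across an allyl frame. Here is the step: `C[C:2](=[C:1](N)N)[CH2:5][OH:7]>>C[C:2]([C:1](N)(N)[OH:7])=[CH2:5]`.

B: Let me read the drawing before we go on. In `C[C:2]([CH2:5][OH:7])=[C:1](N)N` the oxygen O7 sits on the methylene carbon C5, C5 is joined to C2, and C2 is doubly bonded to C1, which carries two amino groups. C2 also bears a methyl group.

A: Yes. C5-O7 breaks, C1-O7 forms. C1-C2 drops to a single bond, and C5-C2 rises to a double bond. No hydrogen moves. The product is `[CH2:5]=[C:2](C)[C:1](N)(N)[OH:7]`, with two amino groups and the hydroxyl group all on C1.

B: And the ring at the saddle point?

A: The reacting atoms C5, C2, C1 and O7 form a ring of four atoms. The forecaster reasoned that a shift through so tight a ring should be costly when nothing catalyses it.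

B: Did it see anything that might ease the cost?

A: The forecaster argued that the two amino groups on C1 would take up positive charge as the oxygen departs from C5. It reasoned that this polar character should pull the barrier below that of an allylic alcohol lacking such groups. The methyl group on C2 was expected to add only a slight help.

B: What about the position of the saddle point along the path?

A: The forecaster assumed that the product would give up the conjugation of the diaminoalkene for an ordinary terminal alkene. It reasoned that the saddle point should therefore lie on the product side. The new bond to C1 was expected to be the shorter of the two contacts to oxygen, and the departing bond at C5 was expected to be stretched somewhat beyond it.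

B: Good, then the geometry. Where does the oxygen stand relative to C1?

A: For reference, the finished bond has C1-O7 at 1.43 Å at the product end of the path. The optimised saddle point has C1-O7 at 2.38 Å at the transition state. On that distance, the forecast of 1.95 Å for C1-O7 came out 0.43 Å too short.

B: And the bond that is being given up?

A: It starts with C5-O7 at 1.43 Å at the reactant end of the path, and the saddle point shows C5-O7 at 2.24 Å at the transition state. The forecast of 2.15 Å for C5-O7 came out 0.09 Å too short, which counts as a hit. The guess that C1-O7 would be the shorter contact does not hold: it is the longer.

B: Is it a true saddle point?

A: The vibrational analysis gives a single imaginary frequency of 426i cm-1. Within that mode, C5-O7 makes up 72% of the stretching of the two forming and breaking bonds in the imaginary mode.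

B: How high is the climb? State the convention before you answer.

A: The convention: barriers are counted from the minimum at the reactant end of the path; unless something else is named they are given in electronic energy, in the gas phase, at ωB97M-V/def2-TZVP//B3LYP-D3(BJ)/def2-SVP. The calculation finds a 51.3 kcal/mol barrier in electronic energy above the minimum at the reactant end of the path at ωB97M-V/def2-TZVP//B3LYP-D3(BJ)/def2-SVP in the gas phase. Concerning this height, the blind forecast of 38.0 kcal/mol for the barrier in electronic energy above the minimum at the reactant end of the path at ωB97M-V/def2-TZVP//B3LYP-D3(BJ)/def2-SVP in the gas phase came out 13.3 kcal/mol too low.

B: Now how far each bond has come. What do the measures mean?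

A: A word on definitions: the charges are IAO charges and the bond orders are of Wiberg's kind, in the IAO basis, at B3LYP-D3(BJ)/def2-SVP. For the departing bond, C5-O7 stands at 68% of its change in bond order at the transition state. For the arriving one, C1-O7 stands at 22% of its change in bond order.

B: And both bonds averaged?

A: On average the two forming and breaking bonds stand at 45% of their change in bond order.

B: Which leaves the place of the saddle point on the path.

A: The blind forecast that the transition state would be late does not hold: the transition state is central.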